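`FC(F)[CH2:8][OH:4].C1CC[C:2](=[O:7])C1`

Next to the reacting carbon C8 of the alcohol stands a difluoromethyl group. C8 also carries two hydrogens, one of them named H8, and the oxygen O4, which bears H4. In the other molecule, cyclopentanone, the carbonyl carbon C2 belongs to a five-membered ring, with a methylene group on either side and O7 double-bonded to it. The drawing is `FC(F)[CH2:8][OH:4].C1CC[C:2](=[O:7])C1>>FC(F)[CH:8]=[O:4].C1CC[CH:2]([OH:7])C1`. The step drawn here, read from left to right, is an uncatalysed transfer of two hydrogens from an alcohol to a carbonyl group.

On the alcohol side, two bonds break: H8-C8 at the carbon and O4-H4 at the oxygen. On the ketone side, two bonds form. H8 moves to the carbonyl carbon, where H8-C2 forms, and H4 moves to the carbonyl oxygen, where H4-O7 forms. C8-O4 rises to a double bond, and C2-O7 drops to a single bond. The products are difluoroacetaldehyde and cyclopentanol. C8 now bears one hydrogen and a doubly bonded O4, and C2 now bears the former H8 and a hydroxyl group made up of O7 and the former H4.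

Both barriers count from the separated molecules, at B3LYP-D3(BJ)/def2-SVP in the gas phase, with geometries and harmonic frequencies of that level; in this class two molecules meet at the saddle point. No vibration is ever at rest; what all of them keep at absolute zero is the zero-point energy, and its change enters the barrier. The electronic barrier of this step, 25.0 kcal/mol, becomes 22.4 kcal/mol with zero-point energy: the correction amounts to -2.6 kcal/mol. Among 131 steps of this class the correction runs from -2.9 kcal/mol to -2.0 kcal/mol in four cases of five, with -2.4 kcal/mol as its median; the step told here lies inside that range. With 2.4 kcal/mol taken off, the electronic barrier met the barrier with zero-point energy within 0.5 kcal/mol in at least four of five counted steps; the same serves for a further step of the class. Here: 25.0 kcal/mol less 2.4 kcal/mol leaves 22.6 kcal/mol, against 22.4 kcal/mol computed: 0.2 kcal/mol apart, inside the margin.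

How often such an estimate holds was counted on some computed cases of the class; for further cases it may hold less often.

This step's electronic barrier is better taken from ωB97M-V/def2-TZVP, which on the same geometries gives 35.4 kcal/mol.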